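What can be read off the drawing before anything is computed? In `CC[C:6](=O)[O:5]/[C:7](C)=[N:2]/C(OC)OC` the carbonyl carbon C6 is bonded to O5, O5 is bonded to C7, and C7 carries a methyl group and a double bond to N2. On N2 stands the dimethoxymethyl group. In `CC[C:6](=O)[O:5]/[C:7](C)=[N:2]/C(F)F` the skeleton is the same, and N2 carries the difluoromethyl group in its place.

Which bonds must change? The step as drawn for the dimethoxymethyl member is `CC[C:6](=O)[O:5]/[C:7](C)=[N:2]/C(OC)OC>>CC[C:6](=O)[N:2](C(OC)OC)[C:7](C)=[O:5]`, and the difluoromethyl member has its exact counterpart. N2-C6 forms, O5-C6 breaks, C7-O5 rises to a double bond and C7-N2 drops to a single bond. So the changed group sits directly on an atom that gains a bond, and the acyl group travels from O5 to N2.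

What would one expect from the structures alone? The forecaster reasoned that the barrier would depend on how available the lone pair of N2 was. It argued that two fluorines would drain N2 strongly. It thought that two methoxy groups would withdraw less, and that their oxygen lone pairs could feed some density back. The forecaster concluded that the nitrogen with the dimethoxymethyl group should be the better nucleophile. It judged that this member should have the lower barrier, and it guessed a figure for the gap.

Here the level is ωB97M-V/def2-TZVP//B3LYP-D3(BJ)/def2-SVP in the gas phase, energies are told in electronic energy and a barrier is measured from the reactant at its lowest located minimum, save where something else is named. On the ordering, the blind forecast that the dimethoxymethyl member would have the lower barrier holds: the barrier in electronic energy above the reactant at its lowest located minimum at ωB97M-V/def2-TZVP//B3LYP-D3(BJ)/def2-SVP in the gas phase for the difluoromethyl member, 18.4 kcal/mol, is higher than that for the dimethoxymethyl member, 16.6 kcal/mol.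

How wide is the gap in the calculation? The barrier in electronic energy above the reactant at its lowest located minimum at ωB97M-V/def2-TZVP//B3LYP-D3(BJ)/def2-SVP in the gas phase of the difluoromethyl member lies 1.8 kcal/mol above that of the dimethoxymethyl member. The blind forecast of 3.0 kcal/mol for the gap by which the dimethoxymethyl member would lie below the other, both barriers taken in electronic energy above the reactant at its lowest located minimum at ωB97M-V/def2-TZVP//B3LYP-D3(BJ)/def2-SVP in the gas phase, came out 1.2 kcal/mol too large, which counts as a hit.

A barrier is one number. What has to be known next is what each transition state looks like, bond by bond. By bond order is meant the Wiberg bond order in the IAO basis, at B3LYP-D3(BJ)/def2-SVP.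

The changed group stands on N2. The bond to ask about next is N2-C6, and beside it O5-C6. The optimised structures have N2-C6 at 1.92 Å and O5-C6 at 1.78 Å at the transition state of the dimethoxymethyl member, and N2-C6 at 1.92 Å and O5-C6 at 1.82 Å at the transition state of the difluoromethyl member.

How do the forming bond and the overall progress compare? The two members are about the same in the N2-C6 distance and the mean share of their change in bond order that the two forming and breaking bonds have made, all at the transition state. Now the breaking bond: O5-C6 at the transition state of the difluoromethyl member, 1.82 Å, is longer than that bond at the transition state of the dimethoxymethyl member, 1.78 Å.

Where does each saddle point stand on its path? The transition state is central in both members. How evenly do the two bonds change within each member? The synchronicity at the transition state of the dimethoxymethyl member, 0.93, is larger than that at the transition state of the difluoromethyl member, 0.84.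

Where does the step end? The reaction energy in electronic energy between the reactant and the product, each at its lowest located minimum at ωB97M-V/def2-TZVP//B3LYP-D3(BJ)/def2-SVP in the gas phase for the dimethoxymethyl member, -14.4 kcal/mol, is lower than that for the difluoromethyl member, -12.8 kcal/mol.

Finally, what do the barriers look like in the calculation used for the geometries? The barrier in electronic energy above the reactant at its lowest located minimum at B3LYP-D3(BJ)/def2-SVP in the gas phase for the dimethoxymethyl member, 14.3 kcal/mol, is lower than that for the difluoromethyl member, 16.1 kcal/mol.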